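All the forecaster had in front of it was a pair of drawings, the list of bonds that change, the level, the medium and the question asked; it saw no number from the calculation. The drawing on the left is `[C-:1]#[N+:9][CH2:3]CC(=O)CC`, a ketone with an ethyl group on one side of the carbonyl and a two-carbon chain on the other. That chain ends at C3, a methylene carbon bound to N9, and N9 is triple-bonded to the terminal carbon C1. N9 carries the formal plus charge and C1 the formal minus charge. The drawing on the right is `CCC(=O)C[CH2:3][C:1]#[N:9]`: the same ketone and the same chain, with C3 bound to C1 and C1 triple-bonded to N9.

The step drawn here, read from left to right, is a rearrangement of an isocyanide to a nitrile.

Two bonds change in it: C3-C1 forms and C3-N9 breaks. The drawings leave three things open for anyone planning around this step: how tall the climb is, how stretched the two bonds are at the top, and what the top looks like.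

The forecaster pictured a nearly triangular transition state with C3 sitting over the middle of the triple bond. The forecaster reasoned that the migrating carbon would have to pass through a bridged geometry with neither bond well formed. It expected that bridged passage to set the height of the barrier. The forecaster expected little help from the chain for a primary migrating carbon. A carbonyl two carbons away from C3 should not conjugate with it, and its small inductive effect should raise the barrier slightly at most. The forecaster concluded that nothing in this chain should move the barrier much away from that of simple alkyl isocyanides.

For the geometry, the forecaster expected both partial bonds to be stretched. It reasoned that the two should be nearly equal, since the carbon-nitrogen unit would be small and symmetric in size. The forecaster concluded that with both bonds about as much made as broken the transition state should be central.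

Now for the energies. What follows is free energy (low modes after Grimme, 1 atm) at ωB97M-V/def2-TZVP on geometries from B3LYP-D3(BJ)/def2-SVP in the gas phase wherever nothing else is named, with each barrier counted from the minimum at the reactant end of the path. Take the two ends of the path before the climb between them. From the isocyanide to the nitrile the calculation finds a reaction energy in free energy (low modes after Grimme, 1 atm) between the minima at the two ends of the path at ωB97M-V/def2-TZVP//B3LYP-D3(BJ)/def2-SVP in the gas phase that comes to -20.6 kcal/mol.

Then the climb itself, which is the number a chemist wants from this step. With the saddle point and the minima on both sides kept as optimised at B3LYP-D3(BJ)/def2-SVP, the barrier in free energy (low modes after Grimme, 1 atm) above the minimum at the reactant end of the path in the gas phase comes to 42.1 kcal/mol at B3LYP-D3(BJ)/def2-SVP, 38.9 kcal/mol at B3LYP/6-31G(d), 38.5 kcal/mol at M06-2X/6-31G(d), 38.5 kcal/mol at ωB97X-D/6-311+G(d,p) and 36.3 kcal/mol at ωB97M-V/def2-TZVP. The blind forecast of 38.5 kcal/mol for the barrier in free energy (low modes after Grimme, 1 atm) above the minimum at the reactant end of the path at ωB97M-V/def2-TZVP//B3LYP-D3(BJ)/def2-SVP in the gas phase was 2.2 kcal/mol too high.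

Anyone choosing a solvent will ask what a surrounding continuum does to that climb. Going from the gas phase to a conductor-like polarizable continuum model of acetonitrile at B3LYP-D3(BJ)/def2-SVP, in electronic energy, moves the barrier, counted from the reactant at its lowest located minimum, by 0.8 kcal/mol, which counts as about the same. Going from the gas phase to the SMD (solvation model based on density) continuum model of toluene at B3LYP-D3(BJ)/def2-SVP, in electronic energy, moves the barrier, counted from the reactant at its lowest located minimum, by 0.0 kcal/mol, which counts as about the same.

Next comes the geometry of the step. Along the path the bonds change in one stage. Look at the bond that breaks. The optimised structures have a C3-N9 distance of 1.42 Å at the reactant end of the path and a C3-N9 distance of 1.85 Å at the transition state. The forecast of 1.85 Å for C3-N9 was exactly right, which counts as a hit.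

On the other side of the migrating carbon stands the new bond. The calculation has a C3-C1 distance of 1.46 Å at the product end of the path and a C3-C1 distance of 1.80 Å at the transition state. The forecast of 1.85 Å for C3-C1 was 0.05 Å too long, which counts as a hit.

Lengths alone do not tell the whole story of the top of the climb, so the electrons come next. A word on the two quantities used for them: bond orders are Wiberg bond orders in the IAO basis and charges are IAO charges, at B3LYP-D3(BJ)/def2-SVP. The three reacting atoms start with C3 with a charge of -0.14 e at the reactant end of the path, N9 with a charge of -0.12 e and C1 with a charge of -0.10 e. The same three atoms then show C3 with a charge of -0.12 e at the transition state, N9 with a charge of -0.20 e and C1 with a charge of -0.09 e.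

The two changing bonds at the top carry a bond order of 0.55 for C3-C1 and a bond order of 0.45 for C3-N9. C3-C1 has covered 50% of the way to its product bond order, and C3-N9 has covered 56% of the way to its product bond order. On average the two forming and breaking bonds stand at 53% of their change in bond order, and the structure has a synchronicity of 0.94 at the transition state. The blind forecast that the transition state would be central holds: the saddle point is central.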